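In `C=[C:1](C)[NH:4][C:9](=[O:5])C(C)(C)C` the nitrogen N4 carries one hydrogen and sits between two carbons. One is C1, the inner carbon of an isopropenyl group, which also bears a methyl group and a terminal methylene. The other is the carbonyl carbon C9, which holds the tert-butyl group and the oxygen O5.

What has to change to reach `[H]/[N:4]=[C:9](/[O:5][C:1](=C)C)C(C)(C)C`? The isopropenyl group leaves nitrogen and arrives on oxygen: C1-N4 breaks and C1-O5 forms. As drawn, C9-N4 rises to a double bond and C9-O5 drops to a single bond. The hydrogen stays on N4 throughout, and the tert-butyl group stays on C9.

Which atoms take part at the saddle point? They are C1, N4, C9 and O5, and there the reacting atoms form a ring of four atoms.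

Where do the geometries come from, and how are the energies counted? For everything below, the level is B3LYP-D3(BJ)/def2-SVP in the gas phase and the energies are given in electronic energy, unless something else is named; a barrier is counted from the minimum at the reactant end of the path. The saddle point and the minima on both sides were optimised at that level, and every other level named below is a single point on those geometries.

How high is the barrier for this migration, and what does each of the other levels do to the number? The shifts come before the barriers themselves.

What does leaving out the dispersion correction do, with the basis set kept as it is? In the calculation, going from B3LYP-D3(BJ)/def2-SVP to B3LYP/def2-SVP//B3LYP-D3(BJ)/def2-SVP, in electronic energy in the gas phase, moves the barrier, counted from the minimum at the reactant end of the path, by 0.3 kcal/mol, which counts as about the same.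

What happens on going to the next level of the series? Here going from B3LYP-D3(BJ)/def2-SVP to M06-2X/def2-TZVP//B3LYP-D3(BJ)/def2-SVP, in electronic energy in the gas phase, moves the barrier, counted from the minimum at the reactant end of the path, by 0.0 kcal/mol, which counts as about the same.

And the remaining level? For this saddle point, going from B3LYP-D3(BJ)/def2-SVP to ωB97M-V/def2-TZVP//B3LYP-D3(BJ)/def2-SVP, in electronic energy in the gas phase, lowers the barrier, counted from the minimum at the reactant end of the path, by 3.1 kcal/mol.

What, then, are the barriers themselves, level by level? On the geometries optimised at B3LYP-D3(BJ)/def2-SVP, the saddle point's and those of the minima on both sides, the barrier in electronic energy above the minimum at the reactant end of the path in the gas phase comes to 65.7 kcal/mol at B3LYP-D3(BJ)/def2-SVP, 65.4 kcal/mol at B3LYP/def2-SVP, 65.7 kcal/mol at M06-2X/def2-TZVP and 62.6 kcal/mol at ωB97M-V/def2-TZVP.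

What of the energy between the two ends of the path? At the level of the geometries the calculation finds a 20.6 kcal/mol reaction energy in electronic energy between the minima at the two ends of the path at B3LYP-D3(BJ)/def2-SVP in the gas phase. Next comes a 20.4 kcal/mol reaction energy in electronic energy between the minima at the two ends of the path at B3LYP/def2-SVP//B3LYP-D3(BJ)/def2-SVP in the gas phase. The third level yields a 16.8 kcal/mol reaction energy in electronic energy between the minima at the two ends of the path at M06-2X/def2-TZVP//B3LYP-D3(BJ)/def2-SVP in the gas phase. The series closes with a 16.9 kcal/mol reaction energy in electronic energy between the minima at the two ends of the path at ωB97M-V/def2-TZVP//B3LYP-D3(BJ)/def2-SVP in the gas phase.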